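`CC(C)[C:3](C)=[C:5]=O.C[CH:7]=[O:6]>>CC(C)[C@@:3]1(C)[C:5](=O)[O:6][C@@H:7]1C`

`CC(C)[C:3](C)=[C:5]=O.COC(=O)[CH:7]=[O:6]>>COC(=O)[C@H:7]1[C@:3](C)(C(C)C)[C:5](=O)[O:6]1`

The two reactions shown share their class: either one, taken from left to right as drawn, is a [2+2] cycloaddition of a ketene with a carbonyl compound to a beta-lactone.

The two structures differ at one place: the group on C7 is a methyl group in the methyl member and a methoxycarbonyl group in the methoxycarbonyl member. The left-hand side of each reaction holds two separate molecules. One is a ketene, identical in both members, in which C3 is double-bonded to C5 and carries a methyl group and an isopropyl group. The other is an aldehyde with the double bond C7-O6 and a hydrogen on C7 beside the varied group: acetaldehyde in the methyl member, methyl glyoxylate in the methoxycarbonyl member. The right-hand side of each reaction is a single molecule, a beta-lactone with a four-membered ring. Its ring runs C3, C5, O6, C7 and back to C3. C3-C7 and C5-O6 are new bonds on the right-hand side, absent from the left-hand side. C3-C5 drops to a single bond, and C7-O6 drops to a single bond; no connection between two atoms is gone. The varied group sits on C7, an atom whose bonds change, on both sides: on the left-hand side at the carbonyl carbon of the aldehyde, on the right-hand side at a ring carbon bonded to C3 and O6.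

Reactants and products keep the structures optimised at B3LYP-D3(BJ)/def2-SVP, at whichever level their energy is computed; which member has the lower, that is the more negative, reaction energy is said only for differences above 1.0 kcal/mol; the reaction energies compared are electronic ones, for the gas phase; one definition serves both members: right-hand side less left-hand side, taken between the separate, relaxed molecules of the two sides.

For the reaction energy at B3LYP-D3(BJ)/def2-SVP the calculation returns -34.8 kcal/mol for the methyl member and -40.6 kcal/mol for the methoxycarbonyl member; the methoxycarbonyl member's reaction energy is the lower of the two, by 5.8 kcal/mol.

The reaction energies at ωB97M-V/def2-TZVP are -35.8 kcal/mol (the methyl member) and -41.4 kcal/mol (the methoxycarbonyl member): the methoxycarbonyl member is lower in reaction energy by 5.6 kcal/mol.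

The methoxycarbonyl member's reaction energy less the methyl member's equals the energy of an exchange on paper, in which the methoxycarbonyl member's reaction runs forwards and the methyl member's backwards.

Between B3LYP-D3(BJ)/def2-SVP and ωB97M-V/def2-TZVP the shifts in reaction energy are -1.0 kcal/mol for the methyl member, -0.8 kcal/mol for the methoxycarbonyl member: the difference goes from -5.8 kcal/mol to -5.6 kcal/mol, a change of 0.2 kcal/mol.

In this class, where 461 pairs of 357 reactions are counted, one reaction energy shifts by 0.8 kcal/mol and a pair's difference by 0.4 kcal/mol (median sizes); in eight pairs out of ten the difference changes by 0.9 kcal/mol at most; a lower member is named at B3LYP-D3(BJ)/def2-SVP in 393 pairs; at ωB97M-V/def2-TZVP that member stays lower in 382, gives way in none, and the call is too close in 11; this pair was itself counted.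

In the case of one more pair from this class, the difference at ωB97M-V/def2-TZVP can be put equal to the one at B3LYP-D3(BJ)/def2-SVP, a rule that is off by 0.9 kcal/mol or less eight times out of ten; the lower member stays the lower in 382 of 393 pairs that can be ranked; one reaction energy alone shifts by 0.8 kcal/mol in the median, at least double the 0.4 kcal/mol of a difference; the accuracy of either level is not what these counts test.

Carried over unchanged, this pair's difference would be off by 0.2 kcal/mol, within the 0.9 kcal/mol allowed; the ranking is the same both times: the methoxycarbonyl member lies lower at B3LYP-D3(BJ)/def2-SVP and at ωB97M-V/def2-TZVP.

How often such an estimate holds was counted on some computed cases of the class; for further cases it may hold less often.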